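`[Pd+:1]<-1<-2([c:6]3sc(cc3)-c3ccc(s3)/C=C/c3ccc(cc3)OC)(<-[P:5](C)(c3ccccc3[P:3]2(C)C)C)<-[CH:4](=[CH2:2]1)C(=O)OC`

Around Pd1 we find the phosphorus atoms P3 and P5, the thiophene carbon C6, and the alkene carbons C2 and C4, with a methyl ester on C4. We put the step on the board: `[Pd+:1]<-1<-2([c:6]3sc(cc3)-c3ccc(s3)/C=C/c3ccc(cc3)OC)(<-[P:5](C)(c3ccccc3[P:3]2(C)C)C)<-[CH:4](=[CH2:2]1)C(=O)OC>>[Pd+:1]<-12<-3(<-[c:6]4([CH2:2][C@@H:4]2C(OC)=O)[cH]3cc(s4)-c2sc(cc2)/C=C/c2ccc(OC)cc2)<-[P:3](C)(c2ccccc2[P:5]1(C)C)C`. The step is the shift of an aryl carbon from cationic palladium to a bound alkene. In the starting complex Pd1 holds bis(dimethylphosphino)benzene. Its phosphorus atoms and benzene carbons form a ring with the metal, while the thiophene that holds C6 leads through a further thiophene and an alkene link to a methoxyphenyl group. Both energies and geometries were computed with the neural network potential OrbMol v2. As drawn, C6-C2 forms, Pd1-C2 breaks, Pd1-C6 loosens, Pd1-C4 goes from a dative to a single bond and C4-C2 drops from a double to a single bond. What charge are we carrying on the board, and does anything sit beside it? The whole carries a single positive charge overall, with no counterion. Which groups lie across the metal from each other? At the start C6 stands across Pd1 from P5, at the end C4 from P3, and no rearranged form was examined. Does the alkene have to turn before it can react? The alkene starts in the plane of the other ligands, so no turn from an upright form is in the barrier. Where does the thiophene go once it has moved? At the end the ring that moved is held side-on by Pd1, through C6 and a neighbouring carbon, drawn as two arrows. How far apart do C6 and C2 begin, and how far along is their bond at the saddle point? C6-C2 goes from 2.66 Å at the start to 2.09 Å in the transition state and to 1.52 Å at the end. What becomes of the alkene link itself? C4-C2 is 1.36 Å at the start, 1.41 Å in the transition state and 1.53 Å at the end. Does the metal let go of C6 as the new bond forms? Pd1-C6 is 2.05 Å at the start and 2.09 Å in the transition state. And does C2 stay on the metal meanwhile? Pd1-C2 is 2.35 Å at the start, 2.39 Å at the saddle point and 2.73 Å at the end. We also follow C4 on the metal. At the saddle point Pd1-C4 is 2.17 Å, at the end 2.09 Å. What do the phosphorus atoms do along the way? At the start Pd1-P5 is 2.36 Å, at the saddle point 2.30 Å, at the end 2.24 Å. Pd1-P3 moves from 2.26 Å through 2.27 Å at the transition state to 2.34 Å. OrbMol v2 approximates ωB97M-V/def2-TZVPD; a small network taught at this level on like steps corrected the electronic energies. What does the whole step cost in energy? Counting starts at the starting form, with gas-phase electronic energy. Going forward, we face a climb of 5.7 kcal/mol to the saddle point. One initial conformer lies behind the barrier. The end lies 24.1 kcal/mol below the start, and we note a barrier that comes to 29.8 kcal/mol for the way back. Just this one step of the cycle was calculated.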